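In the step `COC/[N:7]=[CH:3]/[N:2](C)[C:6](C)=O>>COC[N:7](/[CH:3]=[N:2]/C)[C:6](C)=O`, which bonds have to be made and broken, and what does each reacting atom bear on each side of the arrow? The bond C6-N7 forms and the bond C6-N2 breaks, and N2-C3 rises to a double bond and C3-N7 drops to a single bond. As drawn, from left to right, this step is a 1,3-shift of an acyl group between the two nitrogens of an amidine. The reactant is a neutral, open-chain amidine with the atoms N2, C3 and N7 as its core. C3 bears one hydrogen beyond its two nitrogens. N7 is the doubly bonded nitrogen of the reactant, and its one further substituent is a methoxymethyl group, attached through the methylene carbon. N2 is singly bonded to C3 and bears two further substituents, a methyl group and the acetyl group. C6 is the carbonyl carbon of that acetyl group: it bears the carbonyl oxygen and a methyl group, and its third neighbour in the reactant is N2, so N2 is an amide nitrogen as drawn. N2 and N7 have no bond to each other, and C3 is the one atom between them. The methoxymethyl group, the methyl group on N2, the hydrogen on C3 and the methyl group on C6 keep their places through the step. The product has the same molecular formula and is again an open-chain amidine: its new bond joins C6 to N7, so N7 bears the acetyl group, the methoxymethyl group and C3, and N2, now doubly bonded to C3, bears its methyl group alone. Both barriers are electronic energies in the gas phase, counted from the reactant at its lowest located minimum, on geometries from B3LYP-D3(BJ)/def2-SVP. Between B3LYP-D3(BJ)/def2-SVP and B3LYP-D3(BJ)/def2-TZVP this step's barrier moves by +0.8 kcal/mol: from 38.9 kcal/mol to 39.7 kcal/mol. Eight of ten of the 68 steps of its class computed alike show a move between -0.5 kcal/mol and +1.0 kcal/mol, with a median of +0.2 kcal/mol: this step lies inside that span. Between B3LYP-D3(BJ)/def2-SVP and B3LYP-D3(BJ)/def2-TZVP the class's median move is small, +0.2 kcal/mol: on a next step of this class computed alike it is the allowance that counts: 0.8 kcal/mol around the barrier at B3LYP-D3(BJ)/def2-SVP with the median added, as in eight of ten or more of these steps. For this step too the sum came within the allowance: 39.1 kcal/mol, 0.6 kcal/mol from its barrier at B3LYP-D3(BJ)/def2-TZVP; taken as it is, the barrier at B3LYP-D3(BJ)/def2-SVP misses that at B3LYP-D3(BJ)/def2-TZVP by 0.8 kcal/mol; this step is one of the 68 steps counted.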